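Two bonds have to be made or broken in `Brc1ccc([C@@H:3]2[CH:8]=[CH:1][CH:7]=[CH:6]2)cc1>>Brc1ccc([C:3]2=[CH:8][CH:1]=[CH:7][CH2:6]2)cc1`: H3-C6 forms and H3-C3 breaks. That is one hydrogen passing from a ring carbon to its neighbour, with no reagent anywhere in the drawing.

I start with the left-hand structure, as I would with any drawing on my desk. It is a cyclopentadiene with a para-bromophenyl group on its one saturated ring carbon, C3, and that carbon also holds H3. Going round the five-membered ring from C3, you meet C8, C1, C7 and C6, and then you are back at C3. The double bonds lie at C8-C1 and C7-C6, joined through the single bond C1-C7.

Now take H3 off C3 and put it on C6. C6 already carries a hydrogen of its own, so it ends up with two and becomes the saturated ring carbon. That carbon cannot keep its double bond: C7-C6 drops to a single bond. C3 has lost its hydrogen and still holds the aryl group, so C3-C8 rises to a double bond. In the same step C8-C1 drops to a single bond, and C1-C7 rises to a double bond.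

Four of the five ring bonds change, and the fifth, between the two carbons that trade the hydrogen, stays a single bond. No bond inside the para-bromophenyl group changes, and the bromine stays where it is.

The right-hand structure is again a cyclopentadiene, an isomer of the left-hand one. The aryl group now stands on a double-bonded ring carbon, C3, and the double bonds lie at C3-C8 and C1-C7. C6 is the methylene position of the ring.

The practical question is how high the barrier to this hydrogen shift is.

No structure was relaxed in a solvent: each number there rests on single points at the gas-phase geometries and is set against the gas phase; energies are electronic, at B3LYP-D3(BJ)/def2-SVP, the barrier counted from the minimum at the reactant end of the path; 0.5 kcal/mol or less counts as about the same.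

The calculation finds a barrier of 23.2 kcal/mol in the gas phase.

In acetonitrile the conductor-like model lowers the barrier by 1.1 kcal/mol and SMD lowers it by 1.7 kcal/mol.

In toluene the conductor-like model lowers the barrier by 0.6 kcal/mol and SMD lowers it by 0.8 kcal/mol.

Between the two solvents in the conductor-like model the barrier differs by 0.5 kcal/mol, which counts as about the same.

By charge is meant the IAO charge.

The named atoms are H3 and the ring carbons C3, C8, C1, C7 and C6; at them H3-C6 forms, H3-C3 breaks, C3-C8 and C1-C7 rise to double bonds, and C8-C1 and C7-C6 drop to single bonds.

At the transition state the named atoms bear 0.20 e more charge, signs aside, than at the reactant end of the path.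

Take 100 steps computed alike whose named atoms bear over 0.10 e more charge, signs aside, at the transition state: acetonitrile in the conductor-like model lowers the barrier in 71 of them, leaves it about the same in 20 and raises it in 9; this step is among the 71 with the lower barrier; in SMD acetonitrile lowers this step's barrier.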